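Start with what is drawn, as you would at the board: `C[C:8]([CH:3]=[CH2:6])=[CH2:4].N#Cc1cccc([CH:5]=[O:1])c1>>C[C:8]1=[CH:3][CH2:6][O:1][C@@H:5](c2cccc(C#N)c2)[CH2:4]1`. What sits on the reacting atoms? C4 and C6 are the two methylene ends of the diene `[CH2:6]=[CH:3][C:8](=[CH2:4])C`, and C5 and O1 are the carbonyl of the aldehyde `N#Cc1cccc(C=O)c1`, whose ring carries a cyano group. Now the one change: in the other member the methyl group on C8 gives way to an acetyl group, as in `[CH2:6]=[CH:3][C:8](=[CH2:4])C(C)=O`. C8 itself gains no new bond, but it stands right next to C4, an atom that does. The aldehyde is the same in both members.

What happens to these atoms? C4-C5 forms and C6-O1 forms, closing a ring of six atoms. C8-C3 rises to a double bond. C4-C8, C3-C6 and C5-O1 each drop to a single bond.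

What would you make of the group on C8? The forecaster reasoned that a methyl group there would feed density into the diene and ease the attack of C4 on C5. The forecaster expected an acetyl group to pull density out of the diene and compete with the aldehyde for its electrons. It concluded that the methyl member would have the lower barrier, and it guessed a definite size for the gap.

The level is ωB97M-V/def2-TZVP//B3LYP-D3(BJ)/def2-SVP in the gas phase, the energies are given in electronic energy and a barrier is counted from the separated molecules, unless something else is named. What of the direction? The blind forecast that the methyl member would have the lower barrier does not hold: the barrier in electronic energy above the separated molecules at ωB97M-V/def2-TZVP//B3LYP-D3(BJ)/def2-SVP in the gas phase for the methyl member, 22.0 kcal/mol, is higher than that for the acetyl member, 19.0 kcal/mol. The barrier in electronic energy above the separated molecules at ωB97M-V/def2-TZVP//B3LYP-D3(BJ)/def2-SVP in the gas phase of the acetyl member lies 3.0 kcal/mol below that of the methyl member. As for the size, the blind forecast of 3.0 kcal/mol for the gap by which the methyl member would lie below the other, both barriers taken in electronic energy above the separated molecules at ωB97M-V/def2-TZVP//B3LYP-D3(BJ)/def2-SVP in the gas phase, came out 6.0 kcal/mol too large.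

Now look at each transition state in turn. The bond orders are of Wiberg's kind, in the IAO basis, at B3LYP-D3(BJ)/def2-SVP. The changed group stands next to C4. The bonds to ask about are C4-C5, the one at that atom, and C6-O1 at the other end of the diene. How far has each come in the two members? The two members are about the same in the mean share of their change in bond order that the two forming bonds have made, the share of its change in bond order that C4-C5 has made, the share of its change in bond order that C6-O1 has made and the synchronicity, all at the transition state. Where on the path does each saddle point stand? The transition state is central in both members.

Where does the step end? The reaction energy in electronic energy between the separate, relaxed molecules of the two sides at ωB97M-V/def2-TZVP//B3LYP-D3(BJ)/def2-SVP in the gas phase for the acetyl member, -30.8 kcal/mol, is lower than that for the methyl member, -26.4 kcal/mol. How far does the gap between the members hang on the method? Take the barriers from the geometry calculation: the barrier in electronic energy above the separated molecules at B3LYP-D3(BJ)/def2-SVP in the gas phase for the acetyl member, 13.5 kcal/mol, is lower than that for the methyl member, 16.7 kcal/mol.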